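`[Rh+2:5]<-1<-2<-3<-4([O:2]C(=[O:4])C)(<-[n:6]5n(c(ccc5-c5[cH:1]cc(C)cc5)=O)CC(=O)OCC)<-[c]5(C)[c-]1([c]2(C)[c]4([c]35C)C)C>>[Rh+2:5]<-1<-2<-3<-45(<-[O:2]=C([OH:4])C)(<-[n:6]6c(ccc(=O)n6CC(OCC)=O)-c6[c:1]5cc(cc6)C)<-[c]5([c]1(C)[c-]4(C)[c]2([c]53C)C)C` From the ethyl ester at one end, a methylene group leads to a ring nitrogen of a pyridazinone, and the ring carbonyl sits beside that nitrogen. The neighbouring ring nitrogen N6 lends its electrons to Rh5, and the ring carbon next to N6 carries a methyl-bearing aryl ring, with C1 and its H1 beside the ring junction. At the start Rh5 holds pentamethylcyclopentadienyl and acetate. The acetate is attached through O2 alone, with O4 as its carbonyl oxygen. At the start C1 is within reach of Rh5, a contact that is not drawn. In the drawing Rh5-C1 and H1-O4 form while C1-H1 breaks. The change drawn is a metalation of an aromatic carbon by rhodium, with the proton passed to a bound carboxylate. The new bond closes a five-membered ring through N6. The origin of both geometries and energies is a neural network potential, OrbMol v2.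

The forecaster saw the kind of step, the drawing and a short note on the start, and no number. It reasoned that the cost of opening a chelating acetate and bringing the carbon-hydrogen bond to the metal was largely paid already, with the aryl group held by the ring nitrogen and C1 in touch with Rh5, and it took the barrier to be much smaller than one counted from a doubly bound acetate. It judged that the electron-rich ring dampened the metal, yet the cationic charge kept rhodium acidic enough to polarise C1-H1. The electron-poor pyridazinone, in its view a modest donor, left rhodium hungry for C1, while O4 stood ready as an internal base and the remote methyl group counted for little. For the end it weighed a strong rhodium-aryl bond and a new oxygen-hydrogen bond against the exchange of a strong metal-carboxylate bond for acetic acid held through its carbonyl oxygen, and it settled on a mildly downhill step. At the saddle point it pictured the metal-carbon bond as almost formed and the hydrogen roughly midway in transfer, as in a low, fairly central proton shuttle.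

OrbMol v2 imitates ωB97M-V/def2-TZVPD, and a small network taught at that level on similar steps corrected its electronic energies. The whole carries one positive charge in all, with no counterion. Numbers mean gas-phase electronic energy, counted from the starting form. The computation gives a climb of 5.6 kcal/mol to the saddle point. One initial conformer lies behind the barrier. The barrier is counted from the form with a free carboxylate arm, not from the chelate. The forecast of 7.0 kcal/mol for the barrier came out 1.4 kcal/mol too high. The end lies 11.0 kcal/mol below the start. On end minus start the forecaster gave -3.0 kcal/mol, which is 8.0 kcal/mol too high. Electronic energies contain no zero-point energy, while a hydrogen moves in this step.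

The forming bond to the metal comes first. Rh5-C1 reads 2.22 Å at the top, against 2.55 Å at the outset and 2.03 Å at the finish. For Rh5-C1 in the transition structure the guess stood at 2.16 Å, 0.06 Å too short. The departing hydrogen follows. C1-H1 is 1.11 Å at the outset and 1.33 Å at the top. For C1-H1 at the saddle the guess was 1.36 Å, 0.03 Å too long. The receiving oxygen completes the transfer. H1-O4 is 1.34 Å at the top and 0.98 Å at the finish, and the angle C1-H1-O4 measures 166° at the top. The other contacts at the metal and the angles around it complete the picture. Rh5-O2 is 2.05 Å at the outset, 2.09 Å at the top and 2.16 Å at the finish; at the outset Rh5-N6 is 2.19 Å, at the top 2.15 Å, at the finish 2.13 Å. At the top the angle N6-Rh5-C1 is 76°, at the finish 78°, and the angle O2-Rh5-C1 is 101° at the top.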